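I start with what is drawn. One partner is `C1CC1[N+:9](=[CH2:4])[O-:5]`. N9 carries a cyclopropyl ring, a positive formal charge, the oxide O5 and a double bond to the methylene carbon C4. So C4, N9 and O5 make a three-atom unit with an open end on each side.

The other partner is `NC(=O)[CH:3]=[CH2:2]`. C2 is a terminal methylene. C3 is the inner alkene carbon, and the primary amide group sits on it.

The product is `NC(=O)[C@@H:3]1[O:5][N:9](C2CC2)[CH2:4][CH2:2]1`. I read its ring atom by atom: C3, O5, N9, C4, C2. That is a five-membered ring. The amide stays on C3, next to the ring oxygen. The cyclopropyl group stays on N9.

Which bonds must change? C4-C2 forms. O5-C3 forms. C4-N9 drops to a single bond. C2-C3 drops to a single bond. At the saddle point the reacting atoms form a ring of five atoms, and the calculation has it as exo, with the amide carbonyl group s-cis to the reacting C2-C3 double bond.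

Now the real question. How high is the barrier? And counted from where, and with which method? One saddle point can carry several numbers, so I fix a convention before quoting anything: energies are given in electronic energy at ωB97M-V/def2-TZVP//B3LYP-D3(BJ)/def2-SVP in the gas phase, unless something else is named, and a barrier is counted from the separated molecules.

With that fixed, the calculation gives a barrier in electronic energy above the separated molecules at ωB97M-V/def2-TZVP//B3LYP-D3(BJ)/def2-SVP in the gas phase that comes to 7.4 kcal/mol.

Is there another starting point for the count? What does the climb look like from there? For the second zero I find a barrier in electronic energy above the complex of the two partners at ωB97M-V/def2-TZVP//B3LYP-D3(BJ)/def2-SVP in the gas phase that comes to 14.9 kcal/mol.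

How far apart do the two zeros lie at the geometry's own level? There, counted from the complex of the two partners the barrier in electronic energy at B3LYP-D3(BJ)/def2-SVP in the gas phase is 9.8 kcal/mol higher than counted from the separated molecules. Keep basis-set superposition in mind: with a double-zeta basis, partners that sit close use each other's basis functions, so the complex and the saddle point both come out a few kcal/mol too low relative to the separated molecules.

Next I leave the zero alone and change the method. The geometries stay frozen. What does each method make of the same saddle point? Keeping the structures of the saddle point and of the minima on both sides as B3LYP-D3(BJ)/def2-SVP gave them, the barrier in electronic energy above the separated molecules in the gas phase is 1.6 kcal/mol at B3LYP-D3(BJ)/def2-SVP, 6.5 kcal/mol at B3LYP-D3(BJ)/def2-TZVP, -0.2 kcal/mol at PBE0-D3(BJ)/def2-SVP and 7.4 kcal/mol at ωB97M-V/def2-TZVP.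

I take the shifts against the geometry's own level one at a time. For the basis set, in electronic energy in the gas phase, the change from B3LYP-D3(BJ)/def2-SVP to B3LYP-D3(BJ)/def2-TZVP//B3LYP-D3(BJ)/def2-SVP raises the barrier, counted from the separated molecules, by 4.9 kcal/mol. For the other functional, in electronic energy in the gas phase, the change from B3LYP-D3(BJ)/def2-SVP to PBE0-D3(BJ)/def2-SVP//B3LYP-D3(BJ)/def2-SVP lowers the barrier, counted from the separated molecules, by 1.8 kcal/mol.

Last comes the medium. What does a continuum around the molecules do to the count? I begin with toluene. Going from the gas phase to a conductor-like polarizable continuum model of toluene at B3LYP-D3(BJ)/def2-SVP, in electronic energy, raises the barrier, counted from the separated molecules, by 1.8 kcal/mol. With the second model of the same solvent, going from the gas phase to the SMD (solvation model based on density) continuum model of toluene at B3LYP-D3(BJ)/def2-SVP, in electronic energy, raises the barrier, counted from the separated molecules, by 1.6 kcal/mol.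

Then acetonitrile. Going from the gas phase to a conductor-like polarizable continuum model of acetonitrile at B3LYP-D3(BJ)/def2-SVP, in electronic energy, raises the barrier, counted from the separated molecules, by 3.5 kcal/mol. For the second model, going from the gas phase to the SMD (solvation model based on density) continuum model of acetonitrile at B3LYP-D3(BJ)/def2-SVP, in electronic energy, raises the barrier, counted from the separated molecules, by 2.6 kcal/mol.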